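`C[C:9]#[N+:2][O-:8].CC(C)N(C)[C:6]#[N:4]`

A methyl group sits on C9 of the nitrile oxide, and an amino nitrogen bearing a methyl and an isopropyl group sits on C6 of the nitrile: `C[C:9]#[N+:2][O-:8].CC(C)N(C)[C:6]#[N:4]>>CC(C)N(C)[c:6]1[o:8][n:2][c:9](C)[n:4]1`. As drawn, from left to right, this step is a 1,3-dipolar cycloaddition of a nitrile oxide to a nitrile. The nitrile oxide `C[C:9]#[N+:2][O-:8]` has a chain of three reacting atoms, C9, N2 and O8, with a triple bond C9-N2 and a single bond N2-O8. As drawn, N2 carries a formal positive charge and O8 a formal negative charge. C9 bears no hydrogen, and the methyl group is its one substituent. The nitrile `CC(C)N(C)[C:6]#[N:4]` has a triple bond N4-C6. N4 is terminal and carries no substituent, and the amino nitrogen is the one substituent on C6. As drawn, no bond at that amino nitrogen forms or breaks. Two bonds form: C9-N4 joins the carbon end of the nitrile oxide to the nitrogen end of the nitrile, and O8-C6 joins its oxygen end to the nitrile carbon. At the transition state the reacting atoms C9, N2, O8, C6 and N4 form a ring of five atoms. C9-N2 and N4-C6 are drawn as triple bonds in the reactants and as ring bonds in the product. The product `C[c:9]1[n:2][o:8][c:6](N(C)C(C)C)[n:4]1` carries no formal charge and holds a new five-membered ring of two carbons, two nitrogens and one oxygen. In it O8 now bears C6 as well as N2, N4 stands between C9 and C6, C9 keeps its methyl group, and C6 keeps the amino nitrogen. Barriers from the separated molecules, in electronic energy, in the gas phase, on geometries optimised at B3LYP-D3(BJ)/def2-SVP. This step's barrier reads 8.4 kcal/mol at B3LYP-D3(BJ)/def2-SVP and 11.2 kcal/mol at B3LYP-D3(BJ)/def2-TZVP, a move by +2.8 kcal/mol. Of its class 56 steps are computed alike: for them that move has a median of +2.6 kcal/mol, and eight of ten lie between +1.9 kcal/mol and +3.4 kcal/mol: this step lies inside that span. For a next step of this class computed alike: add the class's median to the barrier at B3LYP-D3(BJ)/def2-SVP and allow for 0.8 kcal/mol: in eight of ten or more of these steps the sum lay that near the barrier at B3LYP-D3(BJ)/def2-TZVP. For this step too the sum came within the allowance: 11.0 kcal/mol, 0.2 kcal/mol from its barrier at B3LYP-D3(BJ)/def2-TZVP; without the median added the miss is 2.8 kcal/mol; this step is itself among the 56 steps counted.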